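Which bonds have to be made and broken, by atom label, when `c1ccc([C:2]#[N+:8][N-:9][C:4](c2cccnc2)=[O:1])cc1>>c1ccc(-[c:2]2[o:1][c:4](-c3cccnc3)[n:9][n:8]2)cc1` runs from left to right?

As drawn, from left to right, this step is a ring closure of an N-acyl nitrile imine to a 1,3,4-oxadiazole.

One bond has to be made: C2-O1 forms. Now look for a bond that has to be broken, and you will find none in the drawn structures. Every other change is a change of bond order between atoms that stay joined. C2-N8 goes from a triple bond to a double bond. C4-O1 drops to a single bond. N9-C4 rises to a double bond.

To see where those atoms sit, read the reactant along its chain, one atom at a time. A phenyl ring is joined to C2, and C2 carries the triple bond to N8. N8 bears a formal positive charge and is joined by a single bond to N9, which bears a formal negative charge. N9 is joined by a single bond to C4. C4 is the carbon of a carbonyl group, with O1 as its oxygen, and it also bears a pyridine ring. That ring is joined through a carbon with one ring carbon between it and the ring nitrogen. The chain therefore runs C2, N8, N9, C4, O1, and its two ends, C2 and O1, stand four bonds apart. Those two ends are the atoms of the new bond. Neither C2 nor N9 bears a hydrogen, and reactant and product contain the same atoms.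

The product holds a new five-membered ring, the oxadiazole, closed by C2-O1. Its oxygen O1 now links C2 and C4, which keep the phenyl ring and the pyridine ring respectively, and the formal charges on N8 and N9 are gone.

B3LYP-D3(BJ)/def2-SVP for energies, geometries and harmonic frequencies alike, an ideal gas at 298.15 K and 1 atm; in this class one molecule passes through the saddle point, and barriers count from the reactant at its lowest located minimum. Added here are the changes in zero-point energy and thermal enthalpy and the entropy term, which is minus the temperature times the change in entropy. 6.5 kcal/mol in electronic energy, 7.3 kcal/mol in free energy: a correction of +0.8 kcal/mol. One molecule keeps its translation and nearly all its rotation: the entropy term alone comes to +1.8 kcal/mol. In the 97 reactions counted for this class the median correction is +0.8 kcal/mol, four in five from +0.4 kcal/mol to +1.4 kcal/mol; here it lies inside that range. Among these reactions a correction of +0.8 kcal/mol brought the electronic barrier to the one in free energy, within a margin of 0.6 kcal/mol, in at least four cases in five. Here: 7.3 kcal/mol by the sum, 7.3 kcal/mol by the calculation: 0.0 kcal/mol apart, inside the margin.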